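Look first at the reaction as drawn, `O=[C:3]1[CH2:9]/[C:1](=C/OC(F)(F)F)[O:4]1>>O=[C:3]=[O:4].FC(F)(F)OC=[C:1]=[CH2:9]`, and then at the reactant of its partner, `C[Si](C)(C)C/C=[C:1]1/[CH2:9][C:3](=O)[O:4]1`. Each molecule has a four-membered ring with an exocyclic double bond. The ring atoms are C1, C9, C3 and O4, and C3 also carries a carbonyl oxygen. What differs between the two? One group, on the exocyclic carbon. In the trifluoromethoxy member an oxygen stands on that carbon, and in the (trimethylsilyl)methyl member a methylene carrying the silicon stands there. That carbon is bonded to C1. The varied group therefore sits on an atom next to one that loses a bond.

Which bonds change? C9-C3 breaks and O4-C1 breaks. C9-C1 rises to a double bond, and C3-O4 rises to a double bond. Carbon dioxide leaves and an allene remains.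

What would you expect from the structures alone? The forecaster reasoned that O4-C1 would loosen ahead of C9-C3. The forecaster pictured positive character on C1 and on the carbon bearing the group. It reasoned that the carbon-silicon bond would donate into the developing empty orbital. The forecaster thought the three fluorines would pull the oxygen lone pair away. It judged that the remaining inductive withdrawal would destabilize positive charge there. The forecaster expected the (trimethylsilyl)methyl member to have the lower barrier and guessed a size for the gap.

Unless something else is named, an energy here is an electronic energy at ωB97M-V/def2-TZVP on geometries from B3LYP-D3(BJ)/def2-SVP in the gas phase, and a barrier is counted from the reactant at its lowest located minimum. On the direction, the blind forecast that the (trimethylsilyl)methyl member would have the lower barrier holds: the barrier in electronic energy above the reactant at its lowest located minimum at ωB97M-V/def2-TZVP//B3LYP-D3(BJ)/def2-SVP in the gas phase for the (trimethylsilyl)methyl member, 47.5 kcal/mol, is lower than that for the trifluoromethoxy member, 58.8 kcal/mol. The blind forecast of 3.0 kcal/mol for the gap by which the (trimethylsilyl)methyl member would lie below the other, both barriers taken in electronic energy above the reactant at its lowest located minimum at ωB97M-V/def2-TZVP//B3LYP-D3(BJ)/def2-SVP in the gas phase, came out 8.3 kcal/mol too small.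

Now put the two members side by side: the barrier in electronic energy above the reactant at its lowest located minimum at ωB97M-V/def2-TZVP//B3LYP-D3(BJ)/def2-SVP in the gas phase of the (trimethylsilyl)methyl member lies 11.3 kcal/mol below that of the trifluoromethoxy member. For comparison, the barrier in electronic energy above the reactant at its lowest located minimum at B3LYP-D3(BJ)/def2-SVP in the gas phase for the (trimethylsilyl)methyl member, 43.4 kcal/mol, is lower than that for the trifluoromethoxy member, 54.5 kcal/mol.

What do you find at the two transition states? Charges are IAO charges and bond orders are Wiberg bond orders in the IAO basis, at B3LYP-D3(BJ)/def2-SVP. The group stands next to C1. The bond to ask about is therefore O4-C1. The share of its change in bond order that O4-C1 has made at the transition state of the (trimethylsilyl)methyl member, 81%, is larger than that at the transition state of the trifluoromethoxy member, 75%. And the other breaking bond? The share of its change in bond order that C9-C3 has made at the transition state of the (trimethylsilyl)methyl member, 39%, is smaller than that at the transition state of the trifluoromethoxy member, 52%. Now read each member on its own. O4-C1 is further along than C9-C3 at the transition state of the trifluoromethoxy member, and at the transition state of the (trimethylsilyl)methyl member, C9-C3 is less advanced than O4-C1. As for the position on the path, the transition state is late in both members.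

Next, you can turn to the charges. Start with the atoms of O4-C1. The charge on C1 at the transition state of the (trimethylsilyl)methyl member, 0.20 e, is more positive than that at the transition state of the trifluoromethoxy member, 0.17 e, and the charge on O4 at the transition state of the trifluoromethoxy member, -0.47 e, is more positive than that at the transition state of the (trimethylsilyl)methyl member, -0.53 e. Then take C9 and C3. The charge on C9 at the transition state of the trifluoromethoxy member, -0.41 e, and that at the transition state of the (trimethylsilyl)methyl member, -0.39 e, are about the same, and the charge on C3 at the transition state of the (trimethylsilyl)methyl member, 0.59 e, is more negative than that at the transition state of the trifluoromethoxy member, 0.62 e.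

Where does the step end? The reaction energy in electronic energy between the separate, relaxed molecules of the two sides at ωB97M-V/def2-TZVP//B3LYP-D3(BJ)/def2-SVP in the gas phase for the trifluoromethoxy member, 0.4 kcal/mol, is lower than that for the (trimethylsilyl)methyl member, 2.5 kcal/mol.

Does the share of change in bond order at C9-C3 go along with the barrier here?

In this pair the lower barrier in electronic energy above the reactant at its lowest located minimum at ωB97M-V/def2-TZVP//B3LYP-D3(BJ)/def2-SVP in the gas phase goes with the smaller share of its change in bond order that C9-C3 has made at the transition state.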